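`[CH:9]#[N+:1][NH-:3].CCOC(=O)[CH:7]=[C:2](C)C>>CCOC(=O)[C@@H:7]1[CH:9]=[N:1][NH:3][C:2]1(C)C`

`[CH:9]#[N+:1][NH-:3].CN(C)C(=O)[CH:7]=[C:2](C)C>>CN(C)C(=O)[C@@H:7]1[CH:9]=[N:1][NH:3][C:2]1(C)C`

The pair shown is made of two reactions of a single class: each time, from left to right as drawn, a 1,3-dipolar cycloaddition of a nitrile imine to an alkene.

Both the ethoxycarbonyl member and the dimethylcarbamoyl member start from the same nitrile imine, a chain of three atoms, C9, N1 and N3, with a hydrogen on each end, a plus charge on N1 and a minus charge on N3. Both also have the same alkene frame on the left-hand side: a C7-C2 double bond with two methyl groups on C2 and one hydrogen on C7. The right-hand side of each reaction is a single molecule, a five-membered ring running C7, C9, N1, N3, C2. Reading the drawing as a ring synthesis, two new bonds are there to find: C9-C7 forms, and N3-C2 forms. C7-C2 drops to a single bond. C9-N1 is a triple bond on the left-hand side and a double bond on the right-hand side, and the charges on N1 and N3 are gone. The one change between the members is the group on C7, attached through its carbonyl carbon: the ester group in the ethoxycarbonyl member, the dimethylamide group in the dimethylcarbamoyl member. On the left-hand side it sits directly on an alkene carbon whose bonds change; on the right-hand side it sits on that atom as a ring carbon.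

Right-hand side less left-hand side, taken between the separate, relaxed molecules of the two sides: that is either member's reaction energy; only the medium changes; the reaction energies stay electronic and at B3LYP-D3(BJ)/def2-SVP; the four numbers rest on the structures optimised in the gas phase; lower means more negative or less positive, and a lower member is named only where the two differ by more than 1.0 kcal/mol.

For the reaction energy in the gas phase the calculation returns -59.2 kcal/mol for the ethoxycarbonyl member and -60.3 kcal/mol for the dimethylcarbamoyl member; the dimethylcarbamoyl member's reaction energy is the lower of the two, by 1.1 kcal/mol.

The ethoxycarbonyl member has a reaction energy of -58.6 kcal/mol in a conductor-like polarizable continuum model of toluene, the dimethylcarbamoyl member one of -60.0 kcal/mol: the dimethylcarbamoyl member is lower in reaction energy by 1.4 kcal/mol.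

Run the dimethylcarbamoyl member's reaction forwards and the ethoxycarbonyl member's backwards, on paper: the energy of that exchange is the dimethylcarbamoyl member's reaction energy less the ethoxycarbonyl member's.

The step from the gas phase to the conductor-like model of toluene changes the reaction energy of the ethoxycarbonyl member by +0.6 kcal/mol and that of the dimethylcarbamoyl member by +0.3 kcal/mol; that takes the difference from -1.1 kcal/mol to -1.4 kcal/mol: a change of 0.3 kcal/mol.

Within the class (178 counted pairs from 213 reactions), this change of medium shifts a reaction energy by 0.7 kcal/mol and the difference within a pair by 0.4 kcal/mol, median sizes; in eight pairs out of ten the difference changes by at most 0.6 kcal/mol; 123 pairs can be ranked in the gas phase, and in the conductor-like model of toluene the ranking is unchanged in 114, reversed in none and lost, as too close, in 9; the pairs counted for the class include this pair.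

If a further pair from the class is to be judged, no correction is applied: the difference in the gas phase is taken over in the conductor-like model of toluene, and eight times out of ten that misses by 0.6 kcal/mol or less; the lower member stays the lower in 114 of 123 pairs that can be ranked; a difference changes by 0.4 kcal/mol in the median, a reaction energy on its own shifts by 0.7 kcal/mol: more, though not twice as much; what is measured is the change of medium, not the error of the continuum model.

The rule, applied to this pair, misses by 0.3 kcal/mol, within the 0.6 kcal/mol allowed; and the dimethylcarbamoyl member keeps the lower reaction energy from the gas phase to the conductor-like model of toluene.

How often such an estimate holds was counted on some computed cases of the class; for further cases it may hold less often.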